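`COc1ccc([CH2:9][C:2][O:1]C)cc1`

Bonds to account for: H9-C2 has to form and H9-C9 has to break, in `COc1ccc([CH2:9][C:2][O:1]C)cc1>>COc1ccc(/[CH:9]=[CH:2]\[O:1]C)cc1`. As drawn, from left to right, this step is a 1,2-shift of hydrogen in a singlet carbene. Left side first, for my own reference. The molecule there is a neutral carbene, and the reacting centre is C2, which has two bonded neighbours, C9 and O1, and carries no hydrogen. O1 bears a methyl group, which puts a methoxy group directly on the carbene carbon. C9 is a methylene carbon lying between C2 and a benzene ring, and H9 is one of its two hydrogens. That ring is para-disubstituted, with C9 on one ring carbon and a second methoxy group on the carbon opposite. The molecule on the right is a neutral alkene with the same atoms. H9 passes from C9 to C2, and C9-C2 rises to a double bond. C2 ends up carrying the former H9 and O1 beside C9, while C9 carries the ring and its remaining hydrogen beside C2. The product is drawn as the cis isomer: the ring on C9 and O1 on C2 stand on the same side of the new double bond. Both levels are run on one set of geometries, from B3LYP-D3(BJ)/def2-SVP; by reaction energy is meant the difference between the reactant and the product, each at its lowest located minimum; the energies are electronic, in the gas phase. This step's reaction energy reads -51.6 kcal/mol at M06-2X/def2-TZVP and -49.2 kcal/mol at ωB97M-V/def2-TZVP: the reaction energy shifts by +2.4 kcal/mol. Over 117 counted steps of this class, the median shift is +2.5 kcal/mol and eight of ten fall between +1.8 kcal/mol and +3.1 kcal/mol; among those counted, this step lies inside that span. As to a further step of the class, the estimate of the reaction energy at ωB97M-V/def2-TZVP is the value at M06-2X/def2-TZVP plus 2.5 kcal/mol, usually to within 0.7 kcal/mol, as far as that span reaches from the median; that margin is on the change of level alone. On this step: -51.6 kcal/mol plus 2.5 kcal/mol gives -49.1 kcal/mol; at ωB97M-V/def2-TZVP the calculation gives -49.2 kcal/mol, a gap of 0.1 kcal/mol, inside the margin.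

How often such an estimate holds was counted on some computed cases of the class; for further cases it may hold less often.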